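`C=[C:2](O)[N:9](N)[C:4](=O)[OH:5]`

Four atoms carry the whole change, C2, N9, C4 and O5, and at the saddle point they form a ring of four. Before any energy is trusted, it pays to see what the structures themselves demand. The reactant is `C=[C:2](O)[N:9](N)[C:4](=O)[OH:5]`. In it N9 holds three partners: an amino group, the carbon C2 and the carbon C4. C2 is an alkene carbon that also carries a hydroxyl group. C4 belongs to the acid group, with a carbonyl oxygen and the hydroxyl oxygen O5.

The products are `C=[C:2](O)[OH:5]` and `N[N:9]=[C:4]=O`. Reading from one side to the other, the hydroxyl group on O5 changes its carbon. C2-O5 forms. N9-C2 breaks, and C4-O5 breaks. N9-C4 rises to a double bond. What leaves is a fragment in which N9 keeps its amino group and C4 keeps its carbonyl oxygen; what stays is the alkene, now with two hydroxyl groups on C2.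

The saddle point and the minima on both sides of it were optimised at B3LYP-D3(BJ)/def2-SVP, and each other level is a single point on those geometries. What has to be settled before a number can be read? The convention: unless something else is named, an energy here is an electronic energy at B3LYP-D3(BJ)/def2-SVP in the gas phase, and a barrier is counted from the minimum at the reactant end of the path.

How high is the climb through this ring of four, and how much of the answer belongs to the level chosen? A sceptic asks about the shifts ahead of the totals, and takes one change at a time.

What does the dispersion term contribute? In the calculation, at B3LYP-D3(BJ)/def2-SVP, in electronic energy, the D3(BJ) dispersion term moves the barrier, counted from the minimum at the reactant end of the path, by 0.0 kcal/mol, which counts as about the same.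

What happens on going to the next level in the series? Here in electronic energy in the gas phase, the change from B3LYP-D3(BJ)/def2-SVP to M06-2X/def2-TZVP//B3LYP-D3(BJ)/def2-SVP raises the barrier, counted from the minimum at the reactant end of the path, by 2.7 kcal/mol.

And at the remaining level? For that change, in electronic energy in the gas phase, the change from B3LYP-D3(BJ)/def2-SVP to ωB97M-V/def2-TZVP//B3LYP-D3(BJ)/def2-SVP moves the barrier, counted from the minimum at the reactant end of the path, by 0.0 kcal/mol, which counts as about the same.

With the shifts known, the barriers themselves can be set side by side: on the geometries optimised at B3LYP-D3(BJ)/def2-SVP, the saddle point's and those of the minima on both sides, the barrier in electronic energy above the minimum at the reactant end of the path in the gas phase comes to 77.4 kcal/mol at B3LYP-D3(BJ)/def2-SVP, 77.5 kcal/mol at B3LYP/def2-SVP, 80.2 kcal/mol at M06-2X/def2-TZVP and 77.5 kcal/mol at ωB97M-V/def2-TZVP.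

One question is left. Where do the two products lie relative to the reactant? At the geometry's own level the computed answer is a reaction energy in electronic energy between the minima at the two ends of the path at B3LYP-D3(BJ)/def2-SVP in the gas phase that comes to 20.4 kcal/mol. With the dispersion term left out, the same pair of minima yields a reaction energy in electronic energy between the minima at the two ends of the path at B3LYP/def2-SVP//B3LYP-D3(BJ)/def2-SVP in the gas phase that comes to 19.7 kcal/mol. The third level returns a reaction energy in electronic energy between the minima at the two ends of the path at M06-2X/def2-TZVP//B3LYP-D3(BJ)/def2-SVP in the gas phase that comes to 21.1 kcal/mol. The fourth level has a reaction energy in electronic energy between the minima at the two ends of the path at ωB97M-V/def2-TZVP//B3LYP-D3(BJ)/def2-SVP in the gas phase that comes to 21.7 kcal/mol.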